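`Clc1ccc([CH:7]=[N+:4]=[N-:3])cc1.C/[CH:5]=[CH:2]\C=O`

C7-C2 and N3-C5 are the bonds we have to make in `Clc1ccc([CH:7]=[N+:4]=[N-:3])cc1.C/[CH:5]=[CH:2]\C=O>>C[C@@H:5]1[N:3]=[N:4][C@H:7](c2ccc(Cl)cc2)[C@@H:2]1C=O`. As drawn, from left to right, this step is a 1,3-dipolar cycloaddition of a diazo compound to an alkene. What gives way on the board are double bonds: C2-C5 drops to a single bond, and C7-N4 drops to a single bond. N3-N4 is drawn double on both sides.

Let us walk round the atoms. C7 carries the chlorophenyl ring and one hydrogen, N4 is the central nitrogen with the formal plus charge, and N3 is the terminal nitrogen with the formal minus charge. On the other partner, C5 carries the methyl group and C2 carries the aldehyde group. C7 is joined to C2 and N3 to C5, so a ring of five atoms closes in the product.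

Between the two sides lies a saddle point. The five reacting atoms form a ring there, and the saddle point is s-trans: the oxygen of the carbonyl group on C2 lies on the side of its bond to C2 away from the double bond C2-C5. We have this structure, with the minima on both sides, as optimised at B3LYP-D3(BJ)/def2-SVP; each other level is a single point on those structures. How high does the saddle point stand? How far does that number differ from level to level? And what separates the two sides in energy?

Let us fix the convention on the board: energies are given in electronic energy at B3LYP-D3(BJ)/def2-SVP in the gas phase and a barrier is counted from the separated molecules, unless something else is named. The geometry's own level assigns a barrier of 10.1 kcal/mol at B3LYP-D3(BJ)/def2-SVP in the gas phase, in electronic energy, above the separated molecules. The first single point brings a barrier of 19.9 kcal/mol at B3LYP/def2-SVP//B3LYP-D3(BJ)/def2-SVP in the gas phase, in electronic energy, above the separated molecules. The second brings a barrier of 11.2 kcal/mol at M06-2X/6-31G(d)//B3LYP-D3(BJ)/def2-SVP in the gas phase, in electronic energy, above the separated molecules. The third brings a barrier of 14.9 kcal/mol at ωB97X-D/def2-TZVP//B3LYP-D3(BJ)/def2-SVP in the gas phase, in electronic energy, above the separated molecules.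

Now the two ends of the path, with the levels in the same order. We begin with a -24.4 kcal/mol reaction energy at B3LYP-D3(BJ)/def2-SVP in the gas phase, in electronic energy, between the separate, relaxed molecules of the two sides. Beside it we write a -15.0 kcal/mol reaction energy at B3LYP/def2-SVP//B3LYP-D3(BJ)/def2-SVP in the gas phase, in electronic energy, between the separate, relaxed molecules of the two sides. The next line carries a -34.9 kcal/mol reaction energy at M06-2X/6-31G(d)//B3LYP-D3(BJ)/def2-SVP in the gas phase, in electronic energy, between the separate, relaxed molecules of the two sides. The last line carries a -30.6 kcal/mol reaction energy at ωB97X-D/def2-TZVP//B3LYP-D3(BJ)/def2-SVP in the gas phase, in electronic energy, between the separate, relaxed molecules of the two sides.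

We return to the saddle point and write the shifts next to its barriers. On the first line, at B3LYP-D3(BJ)/def2-SVP, in electronic energy, the D3(BJ) dispersion term lowers the barrier, counted from the separated molecules, by 9.8 kcal/mol. On the second line, with B3LYP-D3(BJ)/def2-SVP as the reference, M06-2X/6-31G(d)//B3LYP-D3(BJ)/def2-SVP gives a barrier, counted from the separated molecules, that is 1.1 kcal/mol higher, in electronic energy in the gas phase. And on the third line, with B3LYP-D3(BJ)/def2-SVP as the reference, ωB97X-D/def2-TZVP//B3LYP-D3(BJ)/def2-SVP gives a barrier, counted from the separated molecules, that is 4.8 kcal/mol higher, in electronic energy in the gas phase.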